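`CN(C)C(=O)[CH:4]=[N+:6]=[N-:9].FC(F)(F)OC[C:3]#[CH:7]`

Ring of the reacting atoms at the saddle point: five atoms, C4, N6, N9, C3 and C7, in the step `CN(C)C(=O)[CH:4]=[N+:6]=[N-:9].FC(F)(F)OC[C:3]#[CH:7]>>CN(C)C(=O)[C@H:4]1[N:6]=[N:9][C:3](COC(F)(F)F)=[CH:7]1`. The step drawn here, read from left to right, is a 1,3-dipolar cycloaddition of a diazo compound to an alkyne.

Reading the drawing, atom by atom. On the left, C4 carries one hydrogen and the dimethylamide group and is joined to N6, with N9 at the end of the chain. N6 bears the formal plus charge and N9 the formal minus charge. In the other molecule, C3 and C7 are the two carbons of the triple bond. C7 carries a hydrogen, and C3 carries a methylene group whose oxygen bears the trifluoromethyl group. On the right, C4-C7 is a new bond and N9-C3 is a new bond, so two bonds form and a ring closes. C4-N6 drops to a single bond. C7-C3 is drawn triple on the left and double on the right. The formal charges are gone from the product.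

The saddle point is s-trans: the carbonyl oxygen lies on the side of its bond to C4 away from the double bond C4-N6.

Now the geometry. The saddle point and the minima on both sides were optimised at B3LYP-D3(BJ)/def2-SVP in the gas phase, and every other level below is a single point on those geometries. That leaves the open questions, all about the level. How far does the barrier shift at each other level, and in which direction? How high is it at each one? What is the reaction energy at each one?

Unless something else is named, an energy here is an electronic energy at B3LYP-D3(BJ)/def2-SVP in the gas phase and a barrier is counted from the separated molecules.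

Shifts go down before the barriers, one level at a time. To begin, in electronic energy in the gas phase, the change from B3LYP-D3(BJ)/def2-SVP to M06-2X/6-311+G(d,p)//B3LYP-D3(BJ)/def2-SVP raises the barrier, counted from the separated molecules, by 4.3 kcal/mol. For the next single point, in electronic energy in the gas phase, the change from B3LYP-D3(BJ)/def2-SVP to ωB97M-V/def2-TZVP//B3LYP-D3(BJ)/def2-SVP raises the barrier, counted from the separated molecules, by 4.8 kcal/mol. And for the third, in electronic energy in the gas phase, the change from B3LYP-D3(BJ)/def2-SVP to ωB97X-D/def2-SVP//B3LYP-D3(BJ)/def2-SVP raises the barrier, counted from the separated molecules, by 3.6 kcal/mol.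

Now the heights themselves, in that same order behind the geometry's own level: the barrier in electronic energy above the separated molecules in the gas phase, always with the saddle point and the minima on both sides as optimised at B3LYP-D3(BJ)/def2-SVP, comes to 12.6 kcal/mol at B3LYP-D3(BJ)/def2-SVP, 16.9 kcal/mol at M06-2X/6-311+G(d,p), 17.4 kcal/mol at ωB97M-V/def2-TZVP and 16.2 kcal/mol at ωB97X-D/def2-SVP.

Next, the two ends of the step. The starting entry is a reaction energy of -51.7 kcal/mol at B3LYP-D3(BJ)/def2-SVP in the gas phase, in electronic energy, between the separate, relaxed molecules of the two sides. The first single point gives a reaction energy of -50.4 kcal/mol at M06-2X/6-311+G(d,p)//B3LYP-D3(BJ)/def2-SVP in the gas phase, in electronic energy, between the separate, relaxed molecules of the two sides. The second gives a reaction energy of -52.7 kcal/mol at ωB97M-V/def2-TZVP//B3LYP-D3(BJ)/def2-SVP in the gas phase, in electronic energy, between the separate, relaxed molecules of the two sides. The third gives a reaction energy of -57.4 kcal/mol at ωB97X-D/def2-SVP//B3LYP-D3(BJ)/def2-SVP in the gas phase, in electronic energy, between the separate, relaxed molecules of the two sides.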